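The diene `C/[CH:9]=[CH:2]\[CH:1]=[CH2:4]` has two unlike ends: C9 carries a methyl group, and C4 is a methylene end. Between them stand C2 and C1, which carry only hydrogen. The dienophile `COC(OC)[CH:8]=[O:7]` has its reacting double bond between C8 and O7. C8 carries the dimethoxymethyl group, and O7 carries nothing at all.

Which end of the diene meets which end of the dienophile? Two pairings exist. In the ortho pairing, drawn as `C/[CH:9]=[CH:2]\[CH:1]=[CH2:4].COC(OC)[CH:8]=[O:7]>>COC(OC)[C@H:8]1[C@@H:9](C)[CH:2]=[CH:1][CH2:4][O:7]1`, C9-C8 forms and C4-O7 forms. The carbon with the methyl group ends up bonded to the carbon with the dimethoxymethyl group. In the meta pairing, drawn as `C/[CH:9]=[CH:2]\[CH:1]=[CH2:4].COC(OC)[CH:8]=[O:7]>>COC(OC)[C@@H:8]1[CH2:4][CH:1]=[CH:2][C@H:9](C)[O:7]1`, C4-C8 forms and C9-O7 forms. Here the carbon with the methyl group ends up bonded to the ring oxygen. In both pairings a ring of six atoms closes and C2-C1 rises to a double bond. C9-C2 drops to a single bond, C1-C4 drops to a single bond, and C8-O7 drops to a single bond.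

Does the pairing alone name a path? Each pairing comes in two shapes, endo and exo, and the group that names them is the dimethoxymethyl group. That makes four products: exo ortho `COC(OC)[C@@H]1OCC=C[C@@H]1C`, endo ortho `COC(OC)[C@@H]1OCC=C[C@H]1C`, exo meta `COC(OC)[C@@H]1CC=C[C@H](C)O1` and endo meta `COC(OC)[C@@H]1CC=C[C@@H](C)O1`.

How far have the new bonds come at each saddle point? For this question, the bond orders are of Wiberg's kind, in the IAO basis, at B3LYP-D3(BJ)/def2-SVP. Take the exo ortho path. C9-C8 stands at 47% of its change in bond order at the transition state of the exo ortho path, and C4-O7 stands at 37% of its change in bond order. The two forming bonds have made 42% of their change in bond order on average, and the same structure has a synchronicity of 0.87 at the transition state of the exo ortho path.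

Its endo partner comes next. C9-C8 stands at 48% of its change in bond order at the transition state of the endo ortho path, and C4-O7 stands at 37% of its change in bond order. The two forming bonds have made 42% of their change in bond order on average, and this saddle point has a synchronicity of 0.87 at the transition state of the endo ortho path.

The meta pairing makes its bonds between other atoms. C4-C8 stands at 45% of its change in bond order at the transition state of the exo meta path, and C9-O7 stands at 31% of its change in bond order. The two forming bonds have made 38% of their change in bond order on average, and the optimised structure has a synchronicity of 0.83 at the transition state of the exo meta path.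

One path remains. C4-C8 stands at 46% of its change in bond order at the transition state of the endo meta path, and C9-O7 stands at 32% of its change in bond order. The two forming bonds have made 39% of their change in bond order on average, and this structure has a synchronicity of 0.83 at the transition state of the endo meta path.

How high does each of the four saddle points stand? For all energies here, unless something else is named, barriers are counted from the separated molecules and given in electronic energy, in the gas phase, at ωB97M-V/def2-TZVP//B3LYP-D3(BJ)/def2-SVP. The exo ortho path has a 28.3 kcal/mol barrier in electronic energy above the separated molecules at ωB97M-V/def2-TZVP//B3LYP-D3(BJ)/def2-SVP in the gas phase on the exo ortho path. The endo ortho path has a 26.0 kcal/mol barrier in electronic energy above the separated molecules at ωB97M-V/def2-TZVP//B3LYP-D3(BJ)/def2-SVP in the gas phase on the endo ortho path. The exo meta path shows a 26.5 kcal/mol barrier in electronic energy above the separated molecules at ωB97M-V/def2-TZVP//B3LYP-D3(BJ)/def2-SVP in the gas phase on the exo meta path. The endo meta path comes to a 25.1 kcal/mol barrier in electronic energy above the separated molecules at ωB97M-V/def2-TZVP//B3LYP-D3(BJ)/def2-SVP in the gas phase on the endo meta path. The four values span a range of 3.2 kcal/mol between the lowest and the highest value of the barrier in electronic energy above the separated molecules at ωB97M-V/def2-TZVP//B3LYP-D3(BJ)/def2-SVP in the gas phase in the series. The highest barrier in electronic energy above the separated molecules at ωB97M-V/def2-TZVP//B3LYP-D3(BJ)/def2-SVP in the gas phase in the series is 28.3 kcal/mol, on the exo ortho path.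

Do the two endo paths stand apart? The barrier in electronic energy above the separated molecules at ωB97M-V/def2-TZVP//B3LYP-D3(BJ)/def2-SVP in the gas phase of the endo ortho path and that of the endo meta path lie 0.9 kcal/mol apart, which counts as about the same. In the calculation, the endo meta path and the endo ortho path lie too close to name a winner.

What does the shape do within each pairing? Within the ortho pairing, the barrier in electronic energy above the separated molecules at ωB97M-V/def2-TZVP//B3LYP-D3(BJ)/def2-SVP in the gas phase on the exo ortho path, 28.3 kcal/mol, is higher than that on the endo ortho path, 26.0 kcal/mol. Within the meta pairing, the barrier in electronic energy above the separated molecules at ωB97M-V/def2-TZVP//B3LYP-D3(BJ)/def2-SVP in the gas phase on the endo meta path, 25.1 kcal/mol, is lower than that on the exo meta path, 26.5 kcal/mol.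

And what does the pairing do within one shape? Among the exo paths, the barrier in electronic energy above the separated molecules at ωB97M-V/def2-TZVP//B3LYP-D3(BJ)/def2-SVP in the gas phase on the exo ortho path, 28.3 kcal/mol, is higher than that on the exo meta path, 26.5 kcal/mol. Setting one shape and pairing against the other of each, going from the endo meta path to the exo ortho path raises the barrier in electronic energy above the separated molecules at ωB97M-V/def2-TZVP//B3LYP-D3(BJ)/def2-SVP in the gas phase by 3.2 kcal/mol, from 25.1 kcal/mol to 28.3 kcal/mol.

Where does each saddle point stand along its own path? In the ortho pairing, the transition state of the exo ortho path is central, and the transition state of the endo ortho path is central. In the meta pairing, the transition state of the exo meta path is early, and the transition state of the endo meta path is early.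

Now the reaction energies of the four products. In rising order of the reaction energy in electronic energy between the separate, relaxed molecules of the two sides at ωB97M-V/def2-TZVP//B3LYP-D3(BJ)/def2-SVP in the gas phase: the endo meta path, -33.6 kcal/mol, and the exo meta path, -33.5 kcal/mol, about the same; the endo ortho path, -31.1 kcal/mol, and the exo ortho path, -30.5 kcal/mol, about the same.

What do the barriers come to with the functional used for the geometries? The exo ortho path has a 23.1 kcal/mol barrier in electronic energy above the separated molecules at B3LYP-D3(BJ)/def2-SVP in the gas phase on the exo ortho path. The endo ortho path has a 21.0 kcal/mol barrier in electronic energy above the separated molecules at B3LYP-D3(BJ)/def2-SVP in the gas phase on the endo ortho path. The exo meta path shows a 20.6 kcal/mol barrier in electronic energy above the separated molecules at B3LYP-D3(BJ)/def2-SVP in the gas phase on the exo meta path. The endo meta path comes to a 19.4 kcal/mol barrier in electronic energy above the separated molecules at B3LYP-D3(BJ)/def2-SVP in the gas phase on the endo meta path.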